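Let me read the drawing before anything else. The reaction is `CS(=O)(=O)[N:7]=[N+:6]=[N-:5].C/[CH:8]=[CH:9]/CO>>CS(=O)(=O)[N:7]1[N:6]=[N:5][C@@H:9](CO)[C@@H:8]1C`. N7 carries the methylsulfonyl group, a sulfur with two oxygens and a methyl group on it. N7 is bonded to N6, and N6 to N5, a chain of three nitrogens. N6 bears the formal plus charge and N5 the formal minus charge. N5 is the terminal atom and carries no other group. That is one partner done. Now the other. C8 and C9 share the double bond. C8 carries a methyl group and one hydrogen. C9 carries a hydroxymethyl group and one hydrogen. The double bond is drawn trans. Good, I have the groups.

The step drawn here, read from left to right, is a 1,3-dipolar cycloaddition of an azide to an alkene.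

Now the product side. The product as drawn holds a five-membered ring. It runs through N7, N6, N5, C9 and C8. Two bonds form: N7-C8 and N5-C9. C8 ends up beside N7, with its methyl group. C9 ends up beside N5, with its hydroxymethyl group. N7 keeps the sulfonyl group. C8-C9 drops to a single bond. N7-N6 drops to a single bond. That settles what the drawing can tell me. The rest needs numbers.

I fix the terms now. Unless something else is named, barriers are counted from the complex of the two partners and given in electronic energy, in the gas phase, at B3LYP-D3(BJ)/def2-SVP. For the bonds, by bond order is meant the Wiberg bond order in the IAO basis, by charge the IAO charge.

Where does the transition state lie? 40% of the stretch of the path in which the bonds change lies before the transition state. At that point I look at N7 against C8 and N5 against C9. Once 40% of the stretch of the path in which the bonds change lies behind, the electronic energy at B3LYP-D3(BJ)/def2-SVP in the gas phase has come to 19.1 kcal/mol above the complex of the two partners; N7-C8 measures 2.24 Å (bond order 0.26), N5-C9 measures 2.16 Å (0.35).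

How high is the barrier? The calculation gives a barrier of 19.1 kcal/mol at B3LYP-D3(BJ)/def2-SVP in the gas phase, in electronic energy, above the complex of the two partners. Beside it stands a barrier of 23.0 kcal/mol at ωB97M-V/def2-TZVP//B3LYP-D3(BJ)/def2-SVP in the gas phase, in electronic energy, above the complex of the two partners.

How far have the two forming bonds come at the transition state? At the transition state the two forming bonds stand, on average, at 32% of their change in bond order; under 40% counts as early and over 60% as late, so it is early; the per cent of the stretch measures something else, the place on the way. The path has a single stage.

Further down the path, what lengths do N7-C8 and N5-C9 have? Once 99% of the stretch of the path in which the bonds change lies behind, the electronic energy at B3LYP-D3(BJ)/def2-SVP in the gas phase has come to 12.4 kcal/mol below the complex of the two partners; N7-C8 measures 1.63 Å (bond order 0.85), N5-C9 measures 1.52 Å (0.95). From the point at 99% of that stretch the energy has 10.1 kcal/mol yet to fall to the minimum at the product end of the path. The step comes with a reaction energy of -22.5 kcal/mol at B3LYP-D3(BJ)/def2-SVP in the gas phase, in electronic energy, between the minima at the two ends of the path.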